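Let us put the isopropyl member on the board and look at what sits on the reacting atoms: `CC(C)[C:5]#[N+:2][O-:1].CC[C:3]#[C:6]C>>CC[c:3]1[c:5](C(C)C)[n:2][o:1][c:6]1C`. The first molecule, `CC(C)[C:5]#[N+:2][O-:1]`, has a chain of three atoms, C5, N2 and O1, with the isopropyl group on C5 and nothing further on O1. The second molecule, `C[C:6]#[C:3]CC`, has its triple bond between C3 and C6, with an ethyl group on C3 and a methyl group on C6. Two bonds form: C5-C3 and O1-C6. The reacting atoms make a ring of five atoms at the transition state. In the product, `CC[c:3]1[c:5](C(C)C)[n:2][o:1][c:6]1C`, we can walk round the ring as O1, N2, C5, C3, C6 and back to O1, and each group stays on the atom that carried it.

What changes along the series? One position only, the group on C5. The second molecule is the same in all five members, and the atoms keep their labels throughout. Besides the isopropyl compound we have `CC#[N+][O-]` with a methyl group, `CCC#[N+][O-]` with an ethyl group, `[O-][N+]#CC1CC1` with a cyclopropyl group and `[O-][N+]#CCl` with a chlorine atom. The varied group therefore sits directly on a reacting atom, the one that takes up the new bond to C3.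

We can sort the members as drawn. In four of them a carbon atom is attached to C5, and in the chloro member it is chlorine. Among those four, the attached carbon bears three hydrogens in the methyl group, and two hydrogens and one carbon in the ethyl group. In the isopropyl and cyclopropyl groups it bears one hydrogen and two carbons, and in the cyclopropyl group those carbons close a three-membered ring.

So we have three questions for the board. How high is each barrier? What do the two new bonds look like at each transition state? And what else changes from member to member along with the barrier?

Before we write any energy on the board, we fix the convention: energies are given in electronic energy at ωB97M-V/def2-TZVP//B3LYP-D3(BJ)/def2-SVP in the gas phase and a barrier is counted from the separated molecules, unless something else is named.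

We start with the methyl and ethyl groups, where the barrier in electronic energy above the separated molecules at ωB97M-V/def2-TZVP//B3LYP-D3(BJ)/def2-SVP in the gas phase for the ethyl member, 16.8 kcal/mol, and that for the methyl member, 17.1 kcal/mol, are about the same. Next we set the chlorine atom beside the isopropyl group: the barrier in electronic energy above the separated molecules at ωB97M-V/def2-TZVP//B3LYP-D3(BJ)/def2-SVP in the gas phase for the chloro member, 11.5 kcal/mol, is lower than that for the isopropyl member, 16.4 kcal/mol. That leaves the cyclopropyl group, with a 15.7 kcal/mol barrier in electronic energy above the separated molecules at ωB97M-V/def2-TZVP//B3LYP-D3(BJ)/def2-SVP in the gas phase for the cyclopropyl member. Across all five we are looking at a range of 5.6 kcal/mol between the lowest and the highest value of the barrier in electronic energy above the separated molecules at ωB97M-V/def2-TZVP//B3LYP-D3(BJ)/def2-SVP in the gas phase in the series.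

Now we take one quantity at a time, beginning with the distances at the transition state. Let us write down the new bond C5-C3. In rising order of the length of C5-C3 at the transition state: the cyclopropyl member, 2.24 Å, and the isopropyl member, 2.24 Å, and the methyl member, 2.24 Å, and the ethyl member, 2.25 Å, about the same; the chloro member, 2.31 Å. Beneath it goes the other new bond, O1-C6. In rising order of the length of O1-C6 at the transition state: the ethyl member, 2.35 Å, and the isopropyl member, 2.35 Å, and the methyl member, 2.36 Å, and the cyclopropyl member, 2.37 Å, about the same; the chloro member, 2.46 Å.

How far have these bonds come? For that question we need a definition: the bond orders are of Wiberg's kind, in the IAO basis, at B3LYP-D3(BJ)/def2-SVP. We begin with chlorine on C5, where C5-C3 has made 18% of its change in bond order at the transition state of the chloro member, and O1-C6 has made 13% of its change in bond order. Beside that we write the isopropyl case: C5-C3 has made 22% of its change in bond order at the transition state of the isopropyl member, and O1-C6 has made 16% of its change in bond order. Then the cyclopropyl case: C5-C3 has made 21% of its change in bond order at the transition state of the cyclopropyl member, and O1-C6 has made 16% of its change in bond order. The transition state is early in all five members.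

Our last column compares the two sides of the reaction. We open it with a reaction energy of -82.9 kcal/mol in electronic energy between the separate, relaxed molecules of the two sides at ωB97M-V/def2-TZVP//B3LYP-D3(BJ)/def2-SVP in the gas phase for the methyl member. Under that we write a reaction energy of -82.7 kcal/mol in electronic energy between the separate, relaxed molecules of the two sides at ωB97M-V/def2-TZVP//B3LYP-D3(BJ)/def2-SVP in the gas phase for the ethyl member. The next line carries a reaction energy of -82.6 kcal/mol in electronic energy between the separate, relaxed molecules of the two sides at ωB97M-V/def2-TZVP//B3LYP-D3(BJ)/def2-SVP in the gas phase for the isopropyl member. For the three-membered ring the calculation has a reaction energy of -83.9 kcal/mol in electronic energy between the separate, relaxed molecules of the two sides at ωB97M-V/def2-TZVP//B3LYP-D3(BJ)/def2-SVP in the gas phase for the cyclopropyl member. The column closes with a reaction energy of -95.6 kcal/mol in electronic energy between the separate, relaxed molecules of the two sides at ωB97M-V/def2-TZVP//B3LYP-D3(BJ)/def2-SVP in the gas phase for the chloro member.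

Does the reaction energy go along with the barrier here?

Among the five members, in every pair that differs in both, the lower barrier in electronic energy above the separated molecules at ωB97M-V/def2-TZVP//B3LYP-D3(BJ)/def2-SVP in the gas phase goes with the lower reaction energy between the separate, relaxed molecules of the two sides; in one further pair the barrier differs though the reaction energy does not.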